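Take the reaction `C[Si:5](C)(C)[N:2]1CC[C@@H](C(F)F)[C:8]1=[O:9]>>C[Si:5](C)(C)[O:9][C:8]1=[N:2]CC[C@H]1C(F)F`: the bond to make is Si5-O9, and the bond to break is Si5-N2. The step drawn here, read from left to right, is a 1,3-shift of a silyl group from nitrogen to oxygen.

Let us read the reactant. What sits on Si5? Three methyl groups, and N2 as its fourth neighbour, so you are looking at a trimethylsilyl group on nitrogen. What is N2 part of? A five-membered ring, made up of N2, two methylene carbons, one ring carbon bearing a hydrogen and a difluoromethyl group, and C8. N2 has three neighbours: Si5, a ring methylene and C8. C8 also has three neighbours: N2, O9 and the ring carbon that carries the difluoromethyl group. O9 is joined to C8 alone, by a double bond, so N2, C8 and O9 form a ring amide with silicon on its nitrogen.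

What else has to change, beyond the two bonds at Si5? Look at C8. C8-O9 drops to a single bond, and N2-C8 rises to a double bond. Both of these connections remain in place; you change their order and nothing else. The methylene carbons and the difluoromethyl group take no part in the list of changing bonds.

And what do you have in the product? A carbon-nitrogen double bond inside the ring, and a new silicon-oxygen bond: O9 now bears the trimethylsilyl group, and N2 has two neighbours, both in the ring. The five-membered ring remains. Both sides hold the same atoms, so the two molecules are isomers.

Counted from the reactant at its lowest located minimum: electronic energies, gas phase, geometries from B3LYP-D3(BJ)/def2-SVP throughout. At B3LYP/def2-SVP this step's barrier is 27.8 kcal/mol, at B3LYP-D3(BJ)/def2-SVP 29.0 kcal/mol: a move by +1.2 kcal/mol. That move has a median of +1.0 kcal/mol in its class (92 steps computed alike) and runs from +0.5 kcal/mol to +1.4 kcal/mol in eight of ten: this step lies inside that span. In eight of ten or more of these steps the class's median, added to the barrier at B3LYP/def2-SVP, gave the barrier at B3LYP-D3(BJ)/def2-SVP to within 0.5 kcal/mol: on a next step of the class computed alike allow for that much. This step's own sum, 28.8 kcal/mol, misses its barrier at B3LYP-D3(BJ)/def2-SVP by 0.2 kcal/mol: within the allowance; without the median added the miss is 1.2 kcal/mol; this step is one of the 92 steps counted.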